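`C[N:8]1[C:3](=[O:6])[C:4](=O)[C:7](Cl)=[C:9]1c1c(F)c(F)c(F)c(F)c1F>>C/[N:8]=[C:9](\c1c(F)c(F)c(F)c(F)c1F)[C:7](Cl)=[C:4]=O.[C-:3]#[O+:6]`

`C[N:8]1[C:3](=[O:6])[C:4](=O)[C:7](Cl)=[C:9]1c1ccccc1Cl>>C/[N:8]=[C:9](\c1ccccc1Cl)[C:7](Cl)=[C:4]=O.[C-:3]#[O+:6]`

Each of the two reactions drawn here, read from left to right, is a loss of carbon monoxide from a pyrrole-2,3-dione to an imidoylketene.

What stays the same in both reactions is the core of the reactant and the way it comes apart. Each reactant holds a five-membered ring that carries a methyl group on its nitrogen and two neighbouring carbonyl groups. Around the ring the atoms run N8, C3, C4, C7, C9, and back to N8. C3 bears O6 as its carbonyl oxygen, C4 bears the second carbonyl oxygen, C7 bears a chlorine, and a double bond joins C7 to C9. Two bonds break, N8-C3 and C3-C4, and no new bond forms between separate atoms. The ring opens, and C3 departs with O6. N8-C9 rises to a double bond, C7-C9 drops to a single bond, C4-C7 rises to a double bond, and C3-O6 rises to a triple bond. The one group changed from member to member is the aryl ring on C9: the pentafluorophenyl member has fluorine on each of the five free ring positions, and the 2-chlorophenyl member has one chlorine, on the ring carbon next to the attachment to C9. That group sits on an atom whose bonds to N8 and C7 change order, and C9 stands next to N8, an end of the breaking bond N8-C3. The products in each member are an open-chain ketene, with C4 doubly bonded to its oxygen and to C7 and with a carbon-nitrogen double bond at C9 whose nitrogen keeps the methyl group, and carbon monoxide, made of C3 and O6.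

No lower barrier is named where the two lie within 1.0 kcal/mol; the geometries come from the gas phase for both media; the two barriers have the same kind of zero: the reactant at its lowest located minimum; the kind of energy and the level stay the same throughout: electronic energy, at B3LYP-D3(BJ)/def2-SVP. In the gas phase the calculation gives 48.2 kcal/mol for the pentafluorophenyl member and 49.6 kcal/mol for the 2-chlorophenyl member: the two lie 1.4 kcal/mol apart, and the pentafluorophenyl member has the lower barrier. For the pentafluorophenyl member the barrier in a conductor-like polarizable continuum model of toluene is 50.9 kcal/mol, for the 2-chlorophenyl member it is 52.3 kcal/mol; between the two lies a gap of 1.4 kcal/mol, the pentafluorophenyl member being the lower. The barriers move by +2.7 kcal/mol for the pentafluorophenyl member and by +2.7 kcal/mol for the 2-chlorophenyl member between the gas phase and the conductor-like model of toluene; the gap, the 2-chlorophenyl member's barrier less the pentafluorophenyl member's, stays at +1.4 kcal/mol: unchanged to the tenth. Over 202 counted pairs, made of 139 reactions of this class, the median size of a barrier's move is 2.7 kcal/mol, that of a gap's move 0.4 kcal/mol; 0.9 kcal/mol or less is the move of eight gaps in ten; of the 139 pairs whose gap is called in the gas phase, the order in the conductor-like model of toluene is the same in 134, the reverse in none and too close to call in 5; this pair is among those counted. With a further pair of the class in view, the gap in the conductor-like model of toluene is usually found within 0.9 kcal/mol of the gap in the gas phase; a barrier by itself moves by 2.7 kcal/mol in the median, at least twice as far as a gap (0.4 kcal/mol); how true the continuum model is lies outside these numbers. This pair's gap moves by 0.0 kcal/mol, within the allowance of 0.9 kcal/mol; the pair's order holds: the pentafluorophenyl member has the lower barrier in the gas phase and in the conductor-like model of toluene.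

How often such an estimate holds was counted on some computed cases of the class; for further cases it may hold less often.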